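`[Cl:8][C:1][Cl:2].CCOC(=O)C[C:7]#[CH:3]>>CCOC(=O)C[C:7]1=[CH:3][C:1]1([Cl:8])[Cl:2]`

`[Cl:8][C:1][Cl:2].FC(F)C[C:7]#[CH:3]>>FC(F)C[C:7]1=[CH:3][C:1]1([Cl:8])[Cl:2]`

The pair shown is made of two reactions of a single class: from left to right as drawn, an addition of a singlet carbene to an alkyne (a cyclopropene forms) each time.

One swap separates the two structures: the ethoxycarbonyl member carries an ethoxycarbonyl group where the difluoromethyl member carries a difluoromethyl group. Keep that in mind for later, and read the rest once for both. Left-hand side: two separate molecules. One is the carbene, with C1 bonded to the two chlorine atoms Cl8 and Cl2. The other is a terminal alkyne with its triple bond between C3 and C7; C3 is the end carbon with the hydrogen, and C7 is bonded to a methylene carbon. Right-hand side: one molecule, a cyclopropene with a three-membered ring. The ring atoms are C1, C3 and C7. Two bonds are new, C1-C3 and C1-C7, and no bond is gone outright. C3-C7, a triple bond on the left-hand side, is a double bond in the ring on the right-hand side. Both chlorine atoms stay on C1, now a ring carbon. Where the swapped group sits: on neither side is it on an atom whose bonds change, or next to one. It is further off, bonded to the methylene carbon, and that methylene carbon is what is bonded to C7, on the alkyne and on the ring alike.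

Two reaction energies within 1.0 kcal/mol of each other are too close to call; otherwise the more negative one is named as the lower; a reaction energy is, for both members, the difference between the separate, relaxed molecules of the two sides, left-hand side subtracted from right-hand side; at neither level is a structure relaxed again: reactants and products stand as optimised at B3LYP-D3(BJ)/def2-SVP; only the level changes; the reaction energies stay electronic and in the gas phase.

The ethoxycarbonyl member's reaction energy at B3LYP-D3(BJ)/def2-SVP amounts to -73.8 kcal/mol, the difluoromethyl member's to -71.7 kcal/mol; the two differ by 2.1 kcal/mol, with the ethoxycarbonyl member the lower.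

At B3LYP-D3(BJ)/def2-TZVP, -64.5 kcal/mol is computed as the reaction energy of the ethoxycarbonyl member, -63.4 kcal/mol as that of the difluoromethyl member; the ethoxycarbonyl member's reaction energy is the lower of the two, by 1.1 kcal/mol.

The difference, the difluoromethyl member's reaction energy less the ethoxycarbonyl member's, is what a formal exchange would cost or give: the difluoromethyl member's reaction forwards together with the ethoxycarbonyl member's backwards.

Putting B3LYP-D3(BJ)/def2-TZVP in place of B3LYP-D3(BJ)/def2-SVP shifts the ethoxycarbonyl member's reaction energy by +9.3 kcal/mol and the difluoromethyl member's by +8.3 kcal/mol: the difference goes from +2.1 kcal/mol to +1.1 kcal/mol, a change of 1.0 kcal/mol.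

Within the class (177 counted pairs from 135 reactions), the median shift of a reaction energy is 8.3 kcal/mol in size, the median change of a difference 0.4 kcal/mol; eight in ten differences change by 1.0 kcal/mol or less; ranking is possible at B3LYP-D3(BJ)/def2-SVP for 79 pairs: at B3LYP-D3(BJ)/def2-TZVP the ranking comes out the same in 55, opposite in none, too close to call in 24; this pair was itself counted.

On a further pair from this class, estimate the difference at B3LYP-D3(BJ)/def2-TZVP by the one at B3LYP-D3(BJ)/def2-SVP; eight times out of ten the two lie within 1.0 kcal/mol; the ranking is kept in 55 of 79 ranked pairs; for a single reaction energy the median shift is 8.3 kcal/mol, two times the difference's 0.4 kcal/mol or more; whether either level is right in itself, these counts do not say.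

Held against that rule, this pair's difference changes by 1.0 kcal/mol, within the rule's 1.0 kcal/mol; the ethoxycarbonyl member stays the lower member, at B3LYP-D3(BJ)/def2-SVP and at B3LYP-D3(BJ)/def2-TZVP.

How often such an estimate holds was counted on some computed cases of the class; for further cases it may hold less often.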